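Every bond stays in place on both sides of this step, and every atom keeps its partners. Here is my molecule: `[c:2]1(NC(c2cnccc2)=O)[c:7]([n:5]ccc1)[C:6](=[O:4])[NH:1][c:3]1[n:9]ccs1`. What happens here is a turn about the bond from carbon to nitrogen of an N-aryl amide. I start at the carbonyl carbon C6. It holds O4, the nitrogen N1 and the ring carbon C7. C7 belongs to a pyridine ring, and the ring nitrogen N5 sits directly beside it. C2, the other ring neighbour of C7, carries a second amide, and that amide leads on to another pyridine ring. N1 holds H1 and C3. C3 belongs to a thiazole ring, bonded to its sulfur and to its nitrogen N9. The source of energies and structures is a neural network potential named OrbMol v2. The drawing leaves me several questions. Which group faces O4 at each end? How far does C6-N1 stretch at the top? Does N1 keep its three neighbours in one plane? Does H1 stay near N5? Do the two rings beside the amide sit still? How high is the climb?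

I begin with the ends. The side of O4 is held by C3 before the turn and by H1 after the turn. I follow the two torsions. At the saddle point the torsion angle O4-C6-N1-H1 comes to 111°; it is about 180° before the turn and about 10° after the turn. The torsion O4-C6-N1-C3 goes from about 0° through -119° in the transition state to about -165°. At the transition state C3 and H1 straddle the carbonyl plane and lean away from O4. Now I look at the turning bond. C6-N1 is 1.35 Å before the turn, 1.43 Å in the transition state and 1.36 Å after the turn. I move on to the nitrogen. At the transition state the total of the bond angles around N1 comes to about 340°; it is 360° before the turn and 360° after the turn. I check the contact across the amide. H1···N5 goes from 2.1 Å through 2.7 Å in the transition structure to 3.7 Å. The pyridine ring comes next. At the transition state the tilt about C7-C6, counted from flat, comes to about 10°; it is about 0° before the turn and about 30° after the turn. The thiazole ring comes last. N1-C3 turns as well on the way. Before the turn the twist about N1-C3 (zero when flat) is about 0°, at the saddle point about 30°, after the turn about 40°.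

The potential approximates ωB97M-V with def2-TZVPD. Now I turn to the energies. Energies are gas-phase electronic energy, counted from the starting minimum, unless said otherwise. The molecule needs a climb of 23.0 kcal/mol in electronic energy to the saddle point. The path began from one starting conformer. I note 22.2 kcal/mol as the free energy of activation at 298 K (low modes treated after Grimme). I also write down a barrier of 10.8 kcal/mol in electronic energy for the way back. The end lies 12.2 kcal/mol above the start in electronic energy. The free energy of the step at 298 K comes to 11.3 kcal/mol. Only one of the two ways over the top was followed.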